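`Fc1ccc([C:3]#[N+:2][O-:6])cc1.C[C:8](C)=[CH2:5]`

Notes to self on what "the barrier" means for this cycloaddition. The ring in which the bonds change has five atoms at the transition state: C3, N2 and O6 from `Fc1ccc([C:3]#[N+:2][O-:6])cc1`, C8 and C5 from `C[C:8](C)=[CH2:5]`. Two bonds form. C3-C8 is a new bond between the carbon that bears the fluorophenyl ring and the alkene carbon that bears both methyl groups. O6-C5 is a new bond between the oxide oxygen and the methylene end. As drawn, C3-N2 goes from triple to double, and C8-C5 drops to a single bond. The product is `C[C:8]1(C)[C:3](c2ccc(F)cc2)=[N:2][O:6][CH2:5]1`, with the two methyl groups on the ring carbon next to the aryl-bearing carbon.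

There is one saddle point here, but which number do I write down as its barrier? From where is it counted, and at which level? The convention comes before any number: barriers are counted from the separated molecules; unless something else is named they are given in electronic energy, in the gas phase, at ωB97M-V/def2-TZVP//B3LYP-D3(BJ)/def2-SVP.

With that zero, the calculation gives a barrier of 17.2 kcal/mol in electronic energy above the separated molecules at ωB97M-V/def2-TZVP//B3LYP-D3(BJ)/def2-SVP in the gas phase.

Now the starting point of the count. Is there a second place to count from, once the two molecules have met? There is, and from it the same saddle point has a barrier of 22.4 kcal/mol in electronic energy above the complex of the two partners at ωB97M-V/def2-TZVP//B3LYP-D3(BJ)/def2-SVP in the gas phase. How far apart do the two zeros lie? The computed answer: counted from the complex of the two partners the barrier in electronic energy at B3LYP-D3(BJ)/def2-SVP in the gas phase is 7.0 kcal/mol higher than counted from the separated molecules. The depth of the complex is no sharp number here: in a double-zeta basis close partners borrow each other's basis functions, and that lowers both the complex and the transition state by a few kcal/mol against the separated molecules.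

Now the level of theory, with nothing reoptimised. What does each one make of the same structures? Side by side: with the saddle point and the minima on both sides kept as optimised at B3LYP-D3(BJ)/def2-SVP, the barrier in electronic energy above the separated molecules in the gas phase comes to 13.2 kcal/mol at B3LYP-D3(BJ)/def2-SVP, 15.8 kcal/mol at B3LYP-D3(BJ)/def2-TZVP, 16.5 kcal/mol at ωB97X-D/def2-SVP and 17.2 kcal/mol at ωB97M-V/def2-TZVP. Then the shifts, one at a time. For the change of basis, set against B3LYP-D3(BJ)/def2-SVP, B3LYP-D3(BJ)/def2-TZVP//B3LYP-D3(BJ)/def2-SVP raises the barrier, counted from the separated molecules, by 2.6 kcal/mol, both in electronic energy in the gas phase. For the change of functional, set against B3LYP-D3(BJ)/def2-SVP, ωB97X-D/def2-SVP//B3LYP-D3(BJ)/def2-SVP raises the barrier, counted from the separated molecules, by 3.3 kcal/mol, both in electronic energy in the gas phase.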